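The terminal alkyne `COC(=O)OC(C)(C)[C:9]#[CH:6]` has a hydrogen on C6 and one substituent on C9: a carbon bearing two methyl groups and the oxygen of a methyl carbonate group, whose carbonyl carbon also carries a methoxy group. The partner, dimethylborane `C[BH:7]C`, holds two methyl groups and H7 on B7. The product side has one molecule, the alkenylborane `COC(=O)OC(C)(C)[C:9](=[CH2:6])[B:7](C)C`. As drawn, from left to right, this step is a hydroboration of an alkyne by a free monomeric borane, boron and hydrogen adding to one side over four centres. Two bonds are new on the product side: C9-B7 joins the boron to the alkyne carbon that carries the substituent, and C6-H7 joins the hydrogen to the terminal carbon. One bond is gone: B7-H7, as H7 passes from B7 to C6. The triple bond C9-C6 of the alkyne stands as a double bond in the product. C6 is now a methylene end with two hydrogens, the one it had in the alkyne and the former H7. B7 holds C9 in the place of H7, beside its two methyl groups. In the product, B7 and the carbon with the two methyl groups and the carbonate oxygen both sit on C9, while C6 carries hydrogens alone.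
One set of geometries, optimised at B3LYP-D3(BJ)/def2-SVP, serves both levels; a reaction energy is the difference between the separate, relaxed molecules of the two sides; the comparison is of electronic energies in the gas phase. At B3LYP/def2-SVP this step's reaction energy is -44.9 kcal/mol; at B3LYP-D3(BJ)/def2-SVP it is -53.2 kcal/mol: a shift of -8.3 kcal/mol. For this class (155 counted steps), the median shift is -5.3 kcal/mol, with eight of ten between -7.7 kcal/mol and -4.1 kcal/mol; this step is among those counted and lies under that span. For a further step in this class, the estimate of the reaction energy at B3LYP-D3(BJ)/def2-SVP is the value at B3LYP/def2-SVP less 5.3 kcal/mol, give or take 2.4 kcal/mol, as far as that span reaches from the median; what the margin covers is the shift's spread among the counted steps, not the error of either level. Worked on this step, -44.9 kcal/mol less 5.3 kcal/mol makes -50.2 kcal/mol, against -53.2 kcal/mol at B3LYP-D3(BJ)/def2-SVP, a gap of 3.0 kcal/mol, outside the margin; without the median shift the two values lie 8.3 kcal/mol apart.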